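Study notes, the step as drawn: `[F:8][C:5][F:4].CCOC(=O)C(C)(C)[C:3]#[CH:1]>>CCOC(=O)C(C)(C)[C:3]1=[CH:1][C@@:5]1([F:8])[F:4]`.

The forecaster thought of the two fluorines on the carbene carbon straight away. They should donate into the empty p orbital and tame the carbene, so a genuine barrier should exist.

The step drawn here, read from left to right, is an addition of a singlet carbene to an alkyne (a cyclopropene forms).

Partner A is `[F:8][C:5][F:4]`, which bears F4, C5 and F8, and partner B is `[CH:1]#[C:3]C(C)(C)C(=O)OCC`, which bears C1 and C3.

Reading the drawing: C1 carries the hydrogen, and C3 carries a quaternary carbon that bears two methyl groups and the ester group. Two bonds form, C5-C1 and C5-C3, and a three-membered ring closes on C1, C3 and C5.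

The forecaster judged an alkyne a poorer partner than an alkene because its pi bond should be held more tightly. It reasoned that the barrier would sit above the matching alkene case. The forecaster reasoned that C1 would be the more open end. It also reasoned that the ester group would pull some electron density away from C3. So C5-C1 should be the shorter contact at the saddle point, with both contacts still long. The forecaster concluded that the transition state would be early, with the triple bond nearly intact.

Now the calculation. The saddle point has a single imaginary frequency of 382i cm-1, and along the path the bonds change in one stage. Taking the terminal carbon's contact, the optimised structure has a C5-C1 distance of 2.51 Å at the transition state.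

The forecast of 2.20 Å for C5-C1 came out 0.31 Å too short.

The other contact stands at a C5-C3 distance of 1.94 Å.

The forecast of 2.60 Å for C5-C3 came out 0.66 Å too long.

Side by side, C5-C3 at the transition state, 1.94 Å, is shorter than C5-C1, 2.51 Å. Motion along the saddle point's mode is worth a note too: C5-C1 makes up 24% of the stretching of the two forming bonds in the imaginary mode, and C5-C3 makes up 76% of the stretching of the two forming bonds in the imaginary mode. At the close of the step, the ring has a C5-C1 distance of 1.45 Å at the product end of the path and a C5-C3 distance of 1.45 Å.

On to energies. The level is ωB97M-V/def2-TZVP//B3LYP-D3(BJ)/def2-SVP in the gas phase and the energies are given in electronic energy, unless something else is named; a barrier is counted from the complex of the two partners. What does reaching the saddle point cost each molecule? The electronic distortion energy of partner A at B3LYP-D3(BJ)/def2-SVP in the gas phase, 0.7 kcal/mol, is smaller than that of partner B, 6.8 kcal/mol. Against that cost stands an electronic interaction energy of -5.0 kcal/mol between the two distorted partners at the transition state at B3LYP-D3(BJ)/def2-SVP in the gas phase. One figure for the climb is a barrier of 2.4 kcal/mol in electronic energy above the separated molecules at B3LYP-D3(BJ)/def2-SVP in the gas phase. The figure to keep in mind is a barrier of 13.5 kcal/mol in electronic energy above the complex of the two partners at ωB97M-V/def2-TZVP//B3LYP-D3(BJ)/def2-SVP in the gas phase.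

The blind forecast of 14.0 kcal/mol for the barrier in electronic energy above the complex of the two partners at ωB97M-V/def2-TZVP//B3LYP-D3(BJ)/def2-SVP in the gas phase came out 0.5 kcal/mol too high, which counts as a hit.

Over the whole step, the calculation has a reaction energy of -47.9 kcal/mol in electronic energy between the minima at the two ends of the path at ωB97M-V/def2-TZVP//B3LYP-D3(BJ)/def2-SVP in the gas phase.

Next, the electrons. On the orbital side, the gap from the HOMO of partner A to the LUMO of partner B at B3LYP-D3(BJ)/def2-SVP, 8.1 eV, is larger than the gap from the HOMO of partner B to the LUMO of partner A at B3LYP-D3(BJ)/def2-SVP, 4.8 eV. By bond order is meant the Wiberg bond order in the IAO basis, by charge the IAO charge, at B3LYP-D3(BJ)/def2-SVP. Following the charge, partner B has given up 0.11 e of charge at the transition state, and partner A has taken up 0.11 e of charge at the transition state.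

Last question: how far have the bonds come at the saddle point? The computed structure has a C5-C1 bond order of 0.36 at the transition state and a C5-C3 bond order of 0.42, next to a C1-C3 bond order of 2.46. Meanwhile C5-C1 stands at 33% of its change in bond order, and C5-C3 stands at 40% of its change in bond order. The two forming bonds have made 37% of their change in bond order on average. For the balance of the two bonds, the number to note is a synchronicity of 0.90 at the transition state.

The blind forecast that the transition state would be early holds: the saddle point is early.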